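`CC1C[CH2:4][C:6]1(O)[OH:2]`

Start with the ring of atoms in which the bonds change: at the saddle point of this step the reacting atoms form a ring of four, H2, O2, C6 and C4, and you find all of them in the reaction as drawn, `CC1C[CH2:4][C:6]1(O)[OH:2]>>CC(C[CH3:4])[C:6](O)=[O:2]`. A carbon-hydrogen bond forms, a carbon-carbon bond breaks, a hydrogen-oxygen bond breaks and a carbon-oxygen single bond becomes a double bond: this pattern the step shares with the other members of its class, steps that start from one molecule, all from two public data sets, all recomputed at one level. The class takes in which changing bonds share an atom and leaves out all else in a structure; in size the members go up to 10 non-hydrogen atoms. What do you start from? A four-membered carbon ring with two hydroxyl groups on one of its carbons, C6. One of these groups is the reacting one: O2 with its hydrogen H2. What else sits at C6? Its two ring neighbours: C4, a methylene carbon with two hydrogens, and on the other side a ring carbon that bears a methyl group. Where does H2 end up? On C4: the O2-H2 bond breaks and the C4-H2 bond forms. And the carbon ring? In the same step C6-C4 breaks, and the ring opens. What becomes of O2? It stays on C6, and C6-O2 rises to a double bond. What is new in the product, then? It is an open-chain carboxylic acid: C6 is now the acid carbon, with its double bond to O2, and C4 is a methyl end that bears the former H2 among its three hydrogens. The two barriers told here count from the minimum at the reactant end of the path; in this class one molecule passes through the saddle point; all at B3LYP-D3(BJ)/def2-SVP in the gas phase, the geometries and harmonic frequencies too. The energy that vibrations keep at absolute zero, the zero-point energy, differs between starting point and saddle point: that difference is added to the electronic barrier. This step has an electronic barrier of 60.2 kcal/mol; with zero-point energy it stands at 56.2 kcal/mol: a correction of -4.0 kcal/mol. 191 steps of the class are counted: their median correction is -4.9 kcal/mol, and four of five run from -5.7 kcal/mol to -3.9 kcal/mol; this step's correction lies inside that range. A margin of 1.0 kcal/mol around the electronic barrier less 4.9 kcal/mol took in at least four in five of these steps: keep it for a further step. Here: 60.2 kcal/mol less 4.9 kcal/mol leaves 55.3 kcal/mol, against 56.2 kcal/mol computed: 0.9 kcal/mol apart, inside the margin.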